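Look at what is drawn before asking for any numbers: `C[S:4]C.C[N+:2](C)(C)[CH3:3]>>C[S+:4](C)[CH3:3].C[N:2](C)C`. On the left, the nitrogen N2 carries four methyl groups and a formal positive charge, while the sulfur S4 carries two methyl groups and no charge. On the right, S4 carries three methyl groups and the positive charge, and N2 carries three methyl groups and no charge. S4-C3 forms and C3-N2 breaks, so the methyl carbon C3 moves from nitrogen to sulfur, and nothing else in either molecule changes its connections. The step drawn here, read from left to right, is a bimolecular transfer of an alkyl group from an onium salt to a sulfide.

A chemist handed one barrier for a step like this has some plain questions. How high is it? Where is it counted from? How much does the figure move when the energy is worked out by another method? And where does the step end up?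

Start with the convention for the energies. The setting, unless another is named: electronic energy, ωB97M-V/def2-TZVP//B3LYP-D3(BJ)/ma-def2-SVP (with p functions on hydrogen), a conductor-like polarizable continuum model of acetonitrile, with a barrier measured from the separated molecules; the geometries were optimised in that medium too. For this methyl transfer, the calculation gives a barrier of 34.8 kcal/mol above the separated molecules, in electronic energy at ωB97M-V/def2-TZVP//B3LYP-D3(BJ)/ma-def2-SVP (with p functions on hydrogen) in a conductor-like polarizable continuum model of acetonitrile.

Is there a second place to start from, before C3 moves? The same saddle point then carries a barrier of 36.7 kcal/mol above the complex of the two partners, in electronic energy at ωB97M-V/def2-TZVP//B3LYP-D3(BJ)/ma-def2-SVP (with p functions on hydrogen) in a conductor-like polarizable continuum model of acetonitrile.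

How far apart do these two starting points lie with the basis set used for the geometries? Counted from the complex of the two partners the barrier in electronic energy at B3LYP-D3(BJ)/ma-def2-SVP (with p functions on hydrogen) in a conductor-like polarizable continuum model of acetonitrile is 2.5 kcal/mol higher than counted from the separated molecules. One caution: in a basis of this size each partner borrows the other's basis functions once the two are close, which lowers the complex and the transition state by a few kcal/mol against the separated molecules (basis-set superposition).

Now for the method. How much does the barrier move when only the energy is recomputed on the same structures? With the saddle point and the minima on both sides kept as optimised at B3LYP-D3(BJ)/ma-def2-SVP (with p functions on hydrogen), the barrier in electronic energy above the separated molecules in a conductor-like polarizable continuum model of acetonitrile comes to 30.5 kcal/mol at B3LYP-D3(BJ)/ma-def2-SVP (with p functions on hydrogen), 28.9 kcal/mol at B3LYP-D3(BJ)/def2-TZVP, 30.6 kcal/mol at PBE0-D3(BJ)/def2-TZVP and 34.8 kcal/mol at ωB97M-V/def2-TZVP.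

That leaves the far end of the path. The step has a reaction energy of 20.3 kcal/mol between the minima at the two ends of the path, in electronic energy at B3LYP-D3(BJ)/ma-def2-SVP (with p functions on hydrogen) in a conductor-like polarizable continuum model of acetonitrile. It also has a reaction energy of 17.9 kcal/mol between the minima at the two ends of the path, in electronic energy at ωB97M-V/def2-TZVP//B3LYP-D3(BJ)/ma-def2-SVP (with p functions on hydrogen) in a conductor-like polarizable continuum model of acetonitrile.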